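`CO[C:5]1=[CH:2][CH:1]=[CH:9][C@@H:3]1[SiH3:6]>>CO[C@@:5]1([SiH3:6])[CH:2]=[CH:1][CH:9]=[CH:3]1`

`Fc1cc(F)cc([C:5]2=[CH:2][CH:1]=[CH:9][C@@H:3]2[SiH3:6])c1>>Fc1cc(F)cc([C@@:5]2([SiH3:6])[CH:2]=[CH:1][CH:9]=[CH:3]2)c1`

Each of the two reactions drawn here, read from left to right, is a [1,5]-sigmatropic shift of a silyl group around a cyclopentadiene ring.

One group is all that differs between the two structures: the methoxy member has a methoxy group on C5, bonded through its oxygen, and the 3,5-difluorophenyl member has a 3,5-difluorophenyl group on C5, bonded through a carbon of that benzene ring. Each reactant is a cyclopentadiene with five carbons in the ring. C3 is the saturated ring carbon, and it bears one hydrogen and the silyl group, whose silicon is Si6. C5 is a ring neighbour of C3, and the ring double bonds are C5-C2 and C1-C9. In both reactions Si6-C5 forms and Si6-C3 breaks. The silyl group passes to the adjacent ring carbon. In the same step, C3-C9 rises to a double bond, C2-C1 rises to a double bond, and C5-C2 and C1-C9 each drop to a single bond. The group that differs sits directly on C5, an atom that gains a bond. Each product is again a cyclopentadiene, with C5 as its saturated ring carbon, holding both the silyl group and the group that differs.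

For either member a barrier is the height above the reactant at its lowest located minimum; no structure is optimised anew in the solvent model: the geometries are the gas-phase ones; two barriers that lie 1.0 kcal/mol or less apart count as too close to call; all barriers here are electronic energies from one level, B3LYP-D3(BJ)/def2-SVP.

The barriers in the gas phase are 20.9 kcal/mol for the methoxy member and 17.2 kcal/mol for the 3,5-difluorophenyl member; the gap is 3.7 kcal/mol, and the lower barrier is the 3,5-difluorophenyl member's.

In a conductor-like polarizable continuum model of acetonitrile one finds a barrier of 20.9 kcal/mol for the methoxy member and of 17.3 kcal/mol for the 3,5-difluorophenyl member; the 3,5-difluorophenyl member's is the lower by 3.6 kcal/mol.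

Going from the gas phase to the conductor-like model of acetonitrile, the barrier of the methoxy member moves by 0.0 kcal/mol, that of the 3,5-difluorophenyl member by +0.1 kcal/mol: the gap (the 3,5-difluorophenyl member's barrier less the methoxy member's) goes from -3.7 kcal/mol to -3.6 kcal/mol and so moves by 0.1 kcal/mol.

Among 132 counted pairs that 107 reactions of the class form, by size, the median move is 0.1 kcal/mol for a barrier and 0.2 kcal/mol for a gap, and eight gaps of ten move by 0.5 kcal/mol or less; where the gap is called in the gas phase, in 98 pairs, the order holds in the conductor-like model of acetonitrile in 95, turns in none and is too close to call in 3; the count holds this pair too.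

Should a further pair of this class come up, the gap in the conductor-like model of acetonitrile is estimated as the gap in the gas phase, plus or minus 0.5 kcal/mol in eight cases of ten; against a gap's 0.2 kcal/mol, a barrier's own median move is 0.1 kcal/mol: no more; these numbers are on the change of medium alone, not on how true the continuum model is.

The gap of this pair moves by 0.1 kcal/mol, which lies within the 0.5 kcal/mol of eight in ten; and the order stands: the lower barrier is the 3,5-difluorophenyl member's in the gas phase and in the conductor-like model of acetonitrile.

How often such an estimate holds was counted on some computed cases of the class; for further cases it may hold less often.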